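`C=[c:8]1o[cH:1][c:4](O)[c:6]1=C`

I start with the bonds. C8-C1 forms. C8-C6 breaks. Those are the only bonds made and lost as drawn.

Now the structures. The reactant is `C=[c:8]1o[cH:1][c:4](O)[c:6]1=C`, a ring of five atoms: one oxygen and four carbons. C8 and C6 are ring neighbours, and each carries a methylene group outside the ring. C4 bears the hydroxyl group and lies between C6 and C1. C1 is joined to the ring oxygen, and so is C8.

I follow C8. It lets go of C6 and takes hold of C1. The oxygen already bridges C8 and C1, so the new bond closes a ring of three atoms: C8, the oxygen, C1. That gives the product `C=[C:8]1O[CH:1]1[C:4](O)=[C:6]=C`. C8 keeps its methylene group. C6 is now outside any ring, with a double bond to C4 on one side and its methylene group on the other. C4-C6 rises to a double bond. C4-C1 drops to a single bond.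

Which atoms take part? C8, C1, C4 and C6. At the saddle point the reacting atoms form a ring of four atoms.

I need a convention for the energies, and I fix it now: what follows is electronic energy at B3LYP-D3(BJ)/def2-SVP in the gas phase wherever nothing else is named, with each barrier counted from the minimum at the reactant end of the path.

How high is the climb at the level that found the geometries? The saddle point stands as a 95.4 kcal/mol barrier in electronic energy above the minimum at the reactant end of the path at B3LYP-D3(BJ)/def2-SVP in the gas phase. And where does the path end? The product side comes out as a 53.0 kcal/mol reaction energy in electronic energy between the minima at the two ends of the path at B3LYP-D3(BJ)/def2-SVP in the gas phase.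

What do the other levels say, as single points on the same set of optimised geometries? I take them one by one.

The next level returns a 93.8 kcal/mol barrier in electronic energy above the minimum at the reactant end of the path at M06-2X/def2-TZVP//B3LYP-D3(BJ)/def2-SVP in the gas phase. For the shift, going from B3LYP-D3(BJ)/def2-SVP to M06-2X/def2-TZVP//B3LYP-D3(BJ)/def2-SVP, in electronic energy in the gas phase, lowers the barrier, counted from the minimum at the reactant end of the path, by 1.6 kcal/mol. Between the ends of the path I find a 47.7 kcal/mol reaction energy in electronic energy between the minima at the two ends of the path at M06-2X/def2-TZVP//B3LYP-D3(BJ)/def2-SVP in the gas phase.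

Then the remaining level, with a 94.8 kcal/mol barrier in electronic energy above the minimum at the reactant end of the path at ωB97M-V/def2-TZVP//B3LYP-D3(BJ)/def2-SVP in the gas phase. Its value for the two ends is a 48.1 kcal/mol reaction energy in electronic energy between the minima at the two ends of the path at ωB97M-V/def2-TZVP//B3LYP-D3(BJ)/def2-SVP in the gas phase. As for its shift, going from B3LYP-D3(BJ)/def2-SVP to ωB97M-V/def2-TZVP//B3LYP-D3(BJ)/def2-SVP, in electronic energy in the gas phase, moves the barrier, counted from the minimum at the reactant end of the path, by 0.6 kcal/mol, which counts as about the same.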